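Notes on this step, reading the drawing: `c1(ccc(c(OC[CH:4]=[CH2:7])[c:5]1)OC)C(N1CCc2c(C1)cc(c(c2)OC)OC1CCCC1)=O>>c1(cc2CCN(C(c3[c:5]4[CH2:7][CH:4]COc4c(OC)cc3)=O)Cc2cc1OC1CCCC1)OC`. C5 is the radical carbon of the aryl ring and carries no substituent. One ring neighbour of C5 bears the amide carbonyl; the other bears the oxygen of the allyl ether. A methoxy group sits on the next ring carbon beyond that oxygen. C4 and C7 are the alkene carbons of the allyl group: C7 is the terminal methylene, and C4 bears one hydrogen and the methylene attached to the ether oxygen.

Read left to right, the step is a six-membered ring closure by an aryl radical on an allyl group.

Reading the two sides as drawn, C7-C5 forms and C7-C4 drops to a single bond. The unpaired electron sits on C5 in the reactant and on C4 in the product. The new ring in the product also takes in the ether oxygen, its methylene and the aryl carbon bearing that oxygen.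

Open questions: how close do C7 and C5 come at the saddle point, and how far does the alkene bond stretch there? In the reactant the alkene has a C7-C4 length of 1.32 Å at the reactant end. The transition state has C7-C5 at 2.33 Å at the transition state and C7-C4 at 1.34 Å at the transition state. The product has C7-C5 measuring 1.51 Å at the product end and C7-C4 at 1.49 Å at the path's product end.

Now, how high is the barrier, and where does the step finish? For the energies, barriers count from the reactant-side minimum, in gas-phase free energy (Grimme's treatment of low modes, at 298 K and 1 atm). Both geometries and energies come from OrbMol v2, which is a neural network potential. The computation finds a 7.1 kcal/mol barrier for this ring closure. The step comes with a -36.6 kcal/mol reaction energy from the first minimum to the last. The barrier is that of one initial conformer. The potential approximates ωB97M-V in def2-TZVPD.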